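Bonds to make and break in `Fc1ccc([C:1]#[N+:9][CH2-:2])cc1.c1coc([C:4]#[N:3])n1>>Fc1ccc([C:1]2=[N:9][CH2:2][N:3]=[C:4]2c2ncco2)cc1`: C1-C4 is new, C2-N3 is new, and nothing breaks outright. C4-N3 starts as a triple bond and ends as a double bond. On the left, `[CH2-:2][N+:9]#[C:1]c1ccc(F)cc1` is a chain of three atoms, C1, N9 and C2, with a triple bond from C1 to N9 and a single bond from N9 to C2. Formal charges as drawn: plus on N9, minus on C2. Its partner `[N:3]#[C:4]c1ncco1` has the triple bond C4-N3 attached to a ring of five atoms, an oxazole. The step drawn here, read from left to right, is a 1,3-dipolar cycloaddition of a nitrile ylide to a nitrile.

Now atom by atom. C1 carries a phenyl ring, and that ring has a fluorine para to C1. C2 is a methylene end: two hydrogens, N9 and the formal minus charge. N9 has its two carbons, C1 and C2, and no group of its own. C4 carries the oxazole, joined through the ring carbon that stands between the ring oxygen and the ring nitrogen, so both of those ring atoms sit next door to the carbon on C4. N3 is the open end of the nitrile, bonded to C4 alone.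

The pairing goes end to end: C1 meets C4, and C2 meets N3. In the new C1-C4 bond each atom brings a ring with it, the fluorophenyl on one side and the oxazole on the other. In the new C2-N3 bond the only things attached to the two atoms, beyond the chain and the nitrile themselves, are the two hydrogens on C2.

In `Fc1ccc([C:1]2=[N:9][CH2:2][N:3]=[C:4]2c2ncco2)cc1`, C1, N9, C2, N3 and C4 make up a ring of five atoms. Going round it: a double bond from C1 to N9, a single bond from N9 to C2, a single bond from C2 to N3, a double bond from N3 to C4, and a single bond from C4 back to C1. C2 is still a methylene, now standing between two nitrogens. The fluorophenyl on C1 and the oxazole on C4 sit on neighbouring atoms of the new ring. The formal charges are gone as drawn.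

The question to carry along: at the saddle point, how far have C1-C4 and C2-N3 come?

At B3LYP-D3(BJ)/def2-SVP in the gas phase: electronic energies, counted from the complex of the two partners; a bond's progress is the share made of its change in Wiberg bond order between the path's two ends. 9.3 kcal/mol up to the saddle point, -55.1 kcal/mol from end to end of the path. The saddle point in numbers: C1-C4 2.24 Å (bond order 0.27) and C2-N3 2.41 Å (bond order 0.22). At the saddle point the two forming bonds have come 23% of their way on the mean; its class, 32 steps computed alike, has a median of 23%, with eight of ten from 18% to 24%: this step lies at that median. Up to a reaction energy of -57.0 kcal/mol, their median, these steps make up the more downhill half, with saddle points at a median of 22%; the other half at 24%: in this class the bonds have come less far at the saddle points of the more downhill steps; this step is of the less downhill half. Over 154 classes computed alike the classes' saddle points lie at a median of 26% in the most downhill third of the classes, by their median reaction energies (-108.0 kcal/mol to -35.0 kcal/mol), of 39% in the middle third and of 51% in the third at the uphill end (-10.0 kcal/mol to +38.3 kcal/mol); this step's class, at -57.0 kcal/mol, stands in the first third; for related steps textbooks know this direction, the more downhill the earlier the saddle point, as the Hammond postulate. Within 5 points of the median of this step's class: there lie eight of ten or more of its steps, and so much a next step of the class has to allow for; less far the more downhill that next step is.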